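`FC(F)(F)[C:3]1=[CH:7][C@H:9](c2ccoc2)[O:5]1`

A: Take the four-membered ring, built from C3, C7, C9 and O5. The trifluoromethyl group sits on C3, C7 carries one hydrogen, and C9 carries one hydrogen and a furan ring. O5 bridges C3 and C9, and C3-C7 is drawn as the double bond of the ring.

B: And the step as drawn?

A: It is `FC(F)(F)[C:3]1=[CH:7][C@H:9](c2ccoc2)[O:5]1>>FC(F)(F)[C:3](/[CH:7]=[CH:9]/c1ccoc1)=[O:5]`.

B: Which bonds change, reading the two drawings side by side?

A: O5-C9 breaks. O5-C3 rises to a double bond, C7-C9 rises to a double bond, and C3-C7 drops to a single bond. The trifluoromethyl group stays on C3 and the furan ring stays on C9. C9 is the one stereocentre in the drawing of the reactant, and the product has none. The product is drawn with the furan ring and C3 trans across C7-C9.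

A: The step drawn here, read from left to right, is a four-electron ring opening of a 2H-oxete.

B: Where do the structures come from?

A: The saddle point and the minima on both sides were optimised at B3LYP-D3(BJ)/def2-SVP, and every other level here is a single point on those geometries.

B: Then three things are open. What does it cost to open the ring at the level of the geometry? What do the single points give? And how large is the shift from one to the other?

A: Energies are given in electronic energy at B3LYP-D3(BJ)/def2-SVP in the gas phase and a barrier is counted from the reactant at its lowest located minimum, unless something else is named. For the ring opening, the calculation finds a barrier that comes to 14.2 kcal/mol in electronic energy above the reactant at its lowest located minimum at B3LYP-D3(BJ)/def2-SVP in the gas phase.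

B: What does M06-2X/def2-TZVP give?

A: That single point yields a barrier that comes to 20.6 kcal/mol in electronic energy above the reactant at its lowest located minimum at M06-2X/def2-TZVP//B3LYP-D3(BJ)/def2-SVP in the gas phase.

B: Next comes one functional with two basis sets, ωB97X-D/6-311+G(d,p) and ωB97X-D/def2-TZVP. What do those two give?

A: The pair opens with a barrier that comes to 17.7 kcal/mol in electronic energy above the reactant at its lowest located minimum at ωB97X-D/6-311+G(d,p)//B3LYP-D3(BJ)/def2-SVP in the gas phase. Its second member brings a barrier that comes to 18.2 kcal/mol in electronic energy above the reactant at its lowest located minimum at ωB97X-D/def2-TZVP//B3LYP-D3(BJ)/def2-SVP in the gas phase.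

B: Now the reaction energies, in the same order. What separates the reactant and the product at each level?

A: The level of the geometry has a reaction energy that comes to -34.6 kcal/mol in electronic energy between the reactant and the product, each at its lowest located minimum at B3LYP-D3(BJ)/def2-SVP in the gas phase. The single points open with a reaction energy that comes to -29.5 kcal/mol in electronic energy between the reactant and the product, each at its lowest located minimum at M06-2X/def2-TZVP//B3LYP-D3(BJ)/def2-SVP in the gas phase. Next stands a reaction energy that comes to -30.4 kcal/mol in electronic energy between the reactant and the product, each at its lowest located minimum at ωB97X-D/6-311+G(d,p)//B3LYP-D3(BJ)/def2-SVP in the gas phase. The series closes with a reaction energy that comes to -29.7 kcal/mol in electronic energy between the reactant and the product, each at its lowest located minimum at ωB97X-D/def2-TZVP//B3LYP-D3(BJ)/def2-SVP in the gas phase.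

B: Back to the barrier. What shift does each single point carry against the level of the geometry?

A: In electronic energy in the gas phase, the change from B3LYP-D3(BJ)/def2-SVP to M06-2X/def2-TZVP//B3LYP-D3(BJ)/def2-SVP raises the barrier, counted from the reactant at its lowest located minimum, by 6.4 kcal/mol.

B: And the pair with the two basis sets?

A: For the one, in electronic energy in the gas phase, the change from B3LYP-D3(BJ)/def2-SVP to ωB97X-D/6-311+G(d,p)//B3LYP-D3(BJ)/def2-SVP raises the barrier, counted from the reactant at its lowest located minimum, by 3.5 kcal/mol. For the other, in electronic energy in the gas phase, the change from B3LYP-D3(BJ)/def2-SVP to ωB97X-D/def2-TZVP//B3LYP-D3(BJ)/def2-SVP raises the barrier, counted from the reactant at its lowest located minimum, by 4.0 kcal/mol.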